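`FC(F)(F)[C:1]([CH2:3][C:8](=[O:2])[O-:5])=[O:9]`

Right, everyone, eyes on the board, and take the left-hand structure atom by atom. A trifluoromethyl group sits on C1, and C1 also carries O9 as a carbonyl oxygen. Next to C1 stands the methylene carbon C3. C3 is joined in turn to C8, the carbon of a carboxylate group with O2 and O5 on it. The negative charge is drawn on O5. You can see that C3 links two carbons, each of which bears oxygen. Here is the step as drawn: `FC(F)(F)[C:1]([CH2:3][C:8](=[O:2])[O-:5])=[O:9]>>[O:2]=[C:8]=[O:5].FC(F)(F)[C:1](=[CH2:3])[O-:9]`. As drawn, from left to right, this step is a loss of carbon dioxide from a beta-keto carboxylate.

Now compare the two sides, atom by atom. C8-C3 breaks. O5-C8 rises to a double bond, and C8 leaves with O2 and O5 as carbon dioxide. On the other fragment, C3-C1 rises to a double bond and C1-O9 drops to a single bond. The negative charge now stands on O9. The trifluoromethyl group stays on C1 on both sides, and C3 keeps its two hydrogens.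

All of that comes from the drawing alone. What the drawing leaves open is the path between the two sides, and for that you need two conventions. Energies are given in electronic energy at B3LYP-D3(BJ)/ma-def2-SVP (with p functions on hydrogen) in a conductor-like polarizable continuum model of water and a barrier is counted from the minimum at the reactant end of the path, unless something else is named; the geometries were optimised in that medium too. By bond order is meant the Wiberg bond order in the IAO basis, by charge the IAO charge.

Along the path the bonds change in one stage. Keep your eyes on C8-C3, the bond that breaks. The point at 3% of the stretch of the path in which the bonds change has an electronic energy at B3LYP-D3(BJ)/ma-def2-SVP (with p functions on hydrogen) in a conductor-like polarizable continuum model of water of 1.6 kcal/mol above the minimum at the reactant end of the path, with 1.60 Å for C8-C3 (bond order 0.84).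

Where does C8-C3 reach the midpoint of its change? C8-C3 reaches half of its change at 47% of the stretch of the path in which the bonds change.

And where does the transition state lie? The transition state is reached at 69% of that stretch. How high is the barrier up to it? The calculation finds a 13.9 kcal/mol barrier at B3LYP-D3(BJ)/ma-def2-SVP (with p functions on hydrogen) in a conductor-like polarizable continuum model of water, in electronic energy, above the minimum at the reactant end of the path. Beside it stands a 15.8 kcal/mol barrier at ωB97M-V/def2-TZVP//B3LYP-D3(BJ)/ma-def2-SVP (with p functions on hydrogen) in a conductor-like polarizable continuum model of water, in electronic energy, above the minimum at the reactant end of the path.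

How far has the bond change come at that transition state? Judged by how far the bond change has come at the transition state, 76% (under 40% early, over 60% late), the transition state is late; the per cent of the stretch says where it lies on the way, which is another measure.

Now go on past the top and look again at C8-C3. The point at 74% of the stretch of the path in which the bonds change has an electronic energy at B3LYP-D3(BJ)/ma-def2-SVP (with p functions on hydrogen) in a conductor-like polarizable continuum model of water of 13.7 kcal/mol above the minimum at the reactant end of the path, with 2.37 Å for C8-C3 (bond order 0.18).

At 74% of that stretch the path is not yet at its end: the energy there lies 3.6 kcal/mol above the minimum at the product end of the path. For the whole step you get a reaction energy of 10.1 kcal/mol at B3LYP-D3(BJ)/ma-def2-SVP (with p functions on hydrogen) in a conductor-like polarizable continuum model of water, in electronic energy, between the minima at the two ends of the path.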